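`[CH:2]#[N+:6][O-:1].c1coc([CH:3]=[O:9])n1>>c1coc([C@H:3]2[O:1][N:6]=[CH:2][O:9]2)n1`

`FC(F)(F)[C:2]#[N+:6][O-:1].c1coc([CH:3]=[O:9])n1>>FC(F)(F)[C:2]1=[N:6][O:1][C@@H:3](c2ncco2)[O:9]1`

Each of the two reactions drawn here, read from left to right, is a 1,3-dipolar cycloaddition of a nitrile oxide to a carbonyl group.

The aldehyde stays the same in both: a five-membered oxazole ring with one oxygen and one nitrogen, and on the ring carbon between those two sits the aldehyde group, with carbonyl carbon C3 and carbonyl oxygen O9. The reacting end of the other molecule stays the same as well, a nitrile oxide with three atoms in a row: C2 triple-bonded to N6, and N6 single-bonded to O1, with a positive charge on N6 and a negative one on O1. In the hydrogen member and the trifluoromethyl member alike, two new bonds form: C2-O9 and O1-C3. The carbonyl bond O9-C3 drops to a single bond, and C2-N6, triple in the nitrile oxide, is double in the product. The one change between the members is the group on C2: a hydrogen atom in the hydrogen member, a trifluoromethyl group in the trifluoromethyl member. That group sits directly on C2, an atom that gains a bond. Each product is a five-membered ring of C2, N6, O1, C3 and O9. C3 keeps its hydrogen and carries the oxazole ring, and the group on C2 stays in place.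

The kind of energy and the medium stay the same throughout: electronic energy, in the gas phase; at 1.0 kcal/mol or less a gap counts as too close to call; for either member a barrier is the height above the separated molecules; both levels use one set of geometries, optimised at B3LYP-D3(BJ)/def2-SVP.

At B3LYP/def2-SVP one finds a barrier of 16.7 kcal/mol for the hydrogen member and of 16.6 kcal/mol for the trifluoromethyl member: 0.1 kcal/mol apart, and so too close to call.

The hydrogen member's barrier stands at 12.4 kcal/mol and the trifluoromethyl member's at 11.3 kcal/mol at B3LYP-D3(BJ)/def2-SVP: the trifluoromethyl member has the lower barrier, by 1.1 kcal/mol.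

The hydrogen member's barrier moves by -4.3 kcal/mol from B3LYP/def2-SVP to B3LYP-D3(BJ)/def2-SVP, the trifluoromethyl member's by -5.3 kcal/mol; the gap, the trifluoromethyl member's barrier less the hydrogen member's, goes from -0.1 kcal/mol to -1.1 kcal/mol: a move of 1.0 kcal/mol.

With 38 pairs of 39 reactions of this class counted, the same change of level moves a barrier by 5.0 kcal/mol in the median and a pair's gap by 0.8 kcal/mol, sizes without sign; eight of ten gaps move by 1.0 kcal/mol or less; 30 of the pairs have a gap that is called at B3LYP/def2-SVP: at B3LYP-D3(BJ)/def2-SVP the order is kept in 29 of these, turned round in none and too close to call in 1; this pair is one of those counted.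

With a further pair of the class in view, carry the gap over from B3LYP/def2-SVP to B3LYP-D3(BJ)/def2-SVP unchanged and allow 1.0 kcal/mol, which covers eight cases of ten; a barrier by itself moves by 5.0 kcal/mol in the median, at least twice as far as a gap (0.8 kcal/mol); these numbers leave aside how near either level comes to the truth.

This pair's own move of the gap, 1.0 kcal/mol, lies within the 1.0 kcal/mol that covers eight cases of ten; the order of the two is too close to call at B3LYP/def2-SVP and called at B3LYP-D3(BJ)/def2-SVP, with the trifluoromethyl member the lower.

How often such an estimate holds was counted on some computed cases of the class; for further cases it may hold less often.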